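`C[N-:1][N+:5]#[C:4]c1cccc(C#N)c1.CN(C)[C:6]#[N:8]`

Could you walk me through this reaction, bond by bond?

Gladly. The bonds to be made are C4-N8 and N1-C6, in the reaction as drawn: `C[N-:1][N+:5]#[C:4]c1cccc(C#N)c1.CN(C)[C:6]#[N:8]>>CN(C)[c:6]1[n:1](C)[n:5][c:4](-c2cccc(C#N)c2)[n:8]1`. No bond has to break outright.

Read the molecule on the left atom by atom. N1 carries a methyl group and a formal negative charge, and it is bonded to N5, which carries a formal positive charge. N5 is joined to C4 by a triple bond, and C4 carries a benzene ring with a cyano group of its own. In the second molecule, C6 carries a dimethylamino group and is joined to N8 by a triple bond. So the new links run from C4 to N8 and from N1 to C6. The product on the right holds a five-membered ring. C4-N5 and N8-C6 are triple as drawn on the left and stand in that ring on the right. The cyano group on the benzene ring is drawn alike on both sides.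

The step drawn here, read from left to right, is a 1,3-dipolar cycloaddition of a nitrile imine to a cyano group.

Two conventions now, for all the numbers to come. Here, energies are given in electronic energy at B3LYP-D3(BJ)/def2-SVP in the gas phase and a barrier is counted from the complex of the two partners, unless something else is named. Also, the bond orders are of Wiberg's kind, in the IAO basis.

Where does the transition state lie? The transition state lies at 17% of the stretch of the path in which the bonds change. Look there at the atom pairs C4 and N8, then N1 and C6. The point at 17% of the stretch of the path in which the bonds change has an electronic energy at B3LYP-D3(BJ)/def2-SVP in the gas phase of 10.5 kcal/mol above the complex of the two partners, with 2.00 Å for C4-N8 (bond order 0.32), 2.72 Å for N1-C6 (0.09). For the climb, the calculation gives a 10.5 kcal/mol barrier in electronic energy above the complex of the two partners at B3LYP-D3(BJ)/def2-SVP in the gas phase. Beside it stands a 12.3 kcal/mol barrier in electronic energy above the complex of the two partners at ωB97M-V/def2-TZVP//B3LYP-D3(BJ)/def2-SVP in the gas phase.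

How far have the bond changes come at that saddle point? Judged by how far the bond changes have come at the transition state, 16% on average (under 40% early, over 60% late), the transition state is early; the per cent of the stretch says where it lies on the way, which is another measure.

Do the two new bonds change together or one after the other? Along the path C4-N8 changes before N1-C6.

And at what place on the stretch is each of them half changed? C4-N8 is half changed at 29% of the stretch of the path in which the bonds change. Likewise, N1-C6 is half changed at 72% of that stretch. Along the path the bonds change in one stage.

Turn once again to the atom pairs C4 and N8, then N1 and C6. The point at 98% of the stretch of the path in which the bonds change has an electronic energy at B3LYP-D3(BJ)/def2-SVP in the gas phase of 58.7 kcal/mol below the complex of the two partners, with 1.37 Å for C4-N8 (bond order 1.24), 1.51 Å for N1-C6 (1.10). From the point at 98% of that stretch the energy has 21.2 kcal/mol yet to fall to the minimum at the product end of the path. The whole step comes to a -79.9 kcal/mol reaction energy in electronic energy between the minima at the two ends of the path at B3LYP-D3(BJ)/def2-SVP in the gas phase.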